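A: The forecaster pictured the furan as the four-carbon partner and the carbon-carbon double bond of the substrate as the two-carbon partner in this step: `[CH:1](=[CH:9]\CC(C)C)/C(=O)C[C@@H](O)CC(C)C.[cH:4]1o[cH:7][cH:5][cH:8]1>>[C@@H:1]1([C@@H:4]2O[C@H:7]([C@@H:9]1CC(C)C)[CH:5]=[CH:8]2)C(C[C@H](CC(C)C)O)=O`.

B: What can be read off the drawing?

A: In the substrate, C1 and C9 carry the double bond, and C1 stands next to the ketone. In the furan, C4 and C7 flank the ring oxygen. In the product, C9-C7 and C1-C4 are new bonds, C5-C8 becomes a double bond, C9-C1, C7-C5 and C8-C4 become single bonds, and that oxygen bridges the new ring.

B: What class is it?

A: As drawn, the step is a Diels-Alder reaction.

B: And what did the forecaster have to go on?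

A: The forecaster had the drawings, the changing bonds, the method and what was asked, and no number.

B: How did it picture the new bonds at the transition state?

A: The forecaster reasoned that the ketone polarized the alkene and made C9 the electrophilic end. Electron flow from the furan into the substrate should favour C9-C7 over C1-C4. The forecaster thought the alkyl group on C9 would temper that effect somewhat. That should leave C9-C7 the shorter new bond. It concluded with a value for each of the two lengths.

B: How high did it think the barrier would be?

A: The forecaster reasoned that the furan would be a poor diene because reaction would cost it its aromatic stabilization. A disubstituted alkene with one ketone should be a moderate partner, and the alkyl group on C9 should add to the barrier. The forecaster argued that an electronic energy would carry no entropy penalty. It expected dispersion attraction between the molecules to help as well. It concluded with one figure for the barrier.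

B: What does the calculation give?

A: Behind the coordinates and energies stands a neural network potential named OrbMol v2. The potential was built to copy ωB97M-V/def2-TZVPD. Geometries and energies both carry a correction from a small network trained on related steps at the potential's target DFT level. Barriers are counted from the isolated molecules, as gas-phase electronic energy. This step has an energy change of -12.2 kcal/mol, between the isolated, relaxed molecules of the two sides. The climb comes out as a barrier of 18.1 kcal/mol. The blind forecast of 18.0 kcal/mol for the barrier ended up 0.1 kcal/mol too low. One initial conformer lies behind the barrier.

B: Now the bonds of the old framework.

A: GFN2-xTB provided the Wiberg bond orders and the charges. The computation finds a C9-C1 bond order of 1.38 at the transition state, beside a C7-C5 bond order of 1.27. Next to those stand a C5-C8 bond order of 1.54 and a C8-C4 bond order of 1.36.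

B: And the new bond at C9?

A: The optimised structure shows a C9-C7 bond order of 0.48, with C9-C7 at 1.94 Å at the saddle. The guess of 2.08 Å for C9-C7 came out 0.14 Å too long.

B: The new bond at C1?

A: Here the computed geometry shows a C1-C4 bond order of 0.25, with C1-C4 at 2.34 Å in the transition state. The guess of 2.35 Å for C1-C4 lay 0.01 Å too long. The carbonyl group on the alkene lies under the diene (endo), and the other approach is not told here.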